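Study notes on one pair.

The cyclopentyl member: `C1CCC([C@@H:7]([CH:2]=[CH2:9])[S:5][C:4]#[N:3])C1>>C1CCC(/[CH:7]=[CH:2]/[CH2:9][N:3]=[C:4]=[S:5])C1`

The oxazol-2-yl member: `c1coc([C@H:7]([CH:2]=[CH2:9])[S:5][C:4]#[N:3])n1>>c1coc(/[CH:7]=[CH:2]/[CH2:9][N:3]=[C:4]=[S:5])n1`

Read from left to right, both reactions drawn here are of one class: each is a [3,3]-sigmatropic rearrangement of an allylic cyanate or thiocyanate to an isocyanate or isothiocyanate.

One change separates the two structures: the group on C7. The cyclopentyl member has a saturated ring of five carbons there. The oxazol-2-yl member has a five-membered ring containing oxygen and nitrogen, attached through the ring carbon between those two atoms. The rest of each reactant is drawn alike. Each is an allylic thiocyanate: C7 carries the ring, one hydrogen, S5 and a vinyl unit made of C2 and C9, while S5 is bonded to C4 and C4 is triple-bonded to N3.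

For both members, N3-C9 forms and S5-C7 breaks, and the reacting atoms form a ring of six atoms at the transition state. Around that ring, C4-S5 rises to a double bond, C7-C2 rises to a double bond, N3-C4 goes from a triple to a double bond, and C2-C9 drops to a single bond. The changed group therefore sits directly on a reacting atom, the carbon that loses its bond to S5. Each product is an allylic isothiocyanate, with N3, C4 and S5 in a chain on the methylene carbon C9 and a trans alkene bearing the changed group at C7.

One set of geometries, from B3LYP-D3(BJ)/def2-SVP, serves both kinds of energy, and the harmonic frequencies come from there too; either member's barrier starts from the reactant at its lowest located minimum; two barriers that lie 1.0 kcal/mol or less apart count as too close to call; every barrier below is computed at B3LYP-D3(BJ)/def2-SVP in the gas phase; 298.15 K and 1 atm, ideal gas, are the conditions of the free energies.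

The cyclopentyl member's barrier stands at 16.3 kcal/mol and the oxazol-2-yl member's at 10.7 kcal/mol in electronic energy: the oxazol-2-yl member has the lower barrier, by 5.6 kcal/mol.

For the cyclopentyl member the barrier in free energy is 17.1 kcal/mol, for the oxazol-2-yl member it is 11.8 kcal/mol, a gap of 5.3 kcal/mol with the oxazol-2-yl member as the lower.

The barriers move by +0.8 kcal/mol for the cyclopentyl member and by +1.1 kcal/mol for the oxazol-2-yl member between electronic energy and free energy; the gap between the two, counted as the oxazol-2-yl member's barrier less the cyclopentyl member's, changes from -5.6 kcal/mol to -5.3 kcal/mol, by 0.3 kcal/mol.

Over 209 counted pairs, made of 152 reactions of this class, a gap moves by 0.4 kcal/mol in the median where a barrier moves by 0.6 kcal/mol (sizes alone), and by 1.1 kcal/mol or less in eight pairs of ten; 143 of the pairs have a gap that is called in electronic energy: in free energy the order is kept in 127 of these, turned round in none and too close to call in 16; this pair is one of those counted.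

Should a further pair of this class come up, the estimate of the gap in free energy is the gap in electronic energy, to within 1.1 kcal/mol in eight cases of ten; a single barrier moves further, though by less than twice as much: 0.6 kcal/mol in the median against 0.4 kcal/mol; these numbers leave aside how near the harmonic treatment comes to the truth.

Worked on this pair: a move of 0.3 kcal/mol, within the allowance of 1.1 kcal/mol; the pair's order holds: the oxazol-2-yl member has the lower barrier in electronic energy and in free energy.

How often such an estimate holds was counted on some computed cases of the class; for further cases it may hold less often.

Outside that comparison, on the same geometries, the more reliable ωB97M-V/def2-TZVP gives electronic barriers of 24.8 kcal/mol for the cyclopentyl member and 22.2 kcal/mol for the oxazol-2-yl member.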